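`O=[C:4]=[C:6](F)F.C[Si](C)(C)[C:2]#[CH:7]`

The question: what does this step build from its two molecules, which bonds change between which atoms, and where does the step stand in its class? Two fluorine atoms sit on C6 of the ketene `O=[C:4]=[C:6](F)F`, next to C4, which carries the oxygen; a trimethylsilyl group sits on C2 of the alkyne `C[Si](C)(C)[C:2]#[CH:7]`, and C7, the other alkyne carbon, carries one hydrogen. The right side is a single molecule, `C[Si](C)(C)[C:2]1=[CH:7][C:4](=O)[C:6]1(F)F`. As drawn, from left to right, this step is a [2+2] cycloaddition of a ketene with an alkyne to a cyclobutenone. The product's ring has four atoms, in the sequence C2, C7, C4, C6. Two bonds are new: C6-C2 joins the fluorine-bearing carbon of the ketene to the silicon-bearing carbon of the alkyne, and C4-C7 joins the oxygen-bearing carbon to the hydrogen-bearing carbon. No pair of atoms bonded on the left stands apart on the right. C6-C4, a double bond in the ketene, drops to a single bond. C7-C2 is a triple bond in the alkyne and a double bond in the ring. Only the level of the energy changes: the geometries are those of B3LYP-D3(BJ)/def2-SVP; electronic energies in the gas phase are used throughout; each reaction energy is taken between the separate, relaxed molecules of the two sides. This step's reaction energy is -63.3 kcal/mol at B3LYP/def2-SVP and -68.7 kcal/mol at B3LYP-D3(BJ)/def2-SVP; that is a shift of -5.4 kcal/mol. Among the 76 steps counted for this class, shifts run from -7.5 kcal/mol to -4.1 kcal/mol in eight cases of ten, with a median of -5.5 kcal/mol; among those counted, this step lies inside that span. As to a further step of the class, take 5.5 kcal/mol off the value at B3LYP/def2-SVP, and the result estimates its reaction energy at B3LYP-D3(BJ)/def2-SVP, usually to within 2.0 kcal/mol (how far the span above reaches from its median); the margin is on the shift between the two levels alone, not on how accurate either level is. Applied to this step, the rule turns -63.3 kcal/mol into -68.8 kcal/mol (less 5.5 kcal/mol), where B3LYP-D3(BJ)/def2-SVP gives -68.7 kcal/mol, a gap of 0.1 kcal/mol, inside the margin.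

How often such an estimate holds was counted on some computed cases of the class; for further cases it may hold less often.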